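Bonds to make and break, by label, in `CO/[C:9](=[N:1]\C)[N-:7][N+:4]#[C:6]c1ccc(C)cc1>>CO[c:9]1[n:1](C)[c:6](-c2ccc(C)cc2)[n:4][n:7]1`: C6-N1 forms, and no bond is drawn as breaking. As drawn, from left to right, this step is a ring closure of an N-imidoyl nitrile imine to a 4H-1,2,4-triazole. Reactant: an open chain of five atoms, running N1, C9, N7, N4, C6. C9 carries a methoxy group, with a double bond to N1 and a single bond to N7. N1 carries a methyl group and has no bond to C6 in this structure. N7 has the formal negative charge and is joined to N4, which has the formal positive charge. N4 has a triple bond to C6, and C6 carries a para-tolyl group. N1 and C6 are the two ends of the chain, and they are the atoms that have to join. C6-N1 forms and closes a new five-membered ring of C9, N1, C6, N4 and N7. C9-N1 drops to a single bond, N7-C9 rises to a double bond, and C6-N4 drops from a triple to a double bond. In the product, N1 bears its methyl group and two ring bonds, C6 bears the para-tolyl group, C9 bears the methoxy group, and N4 and N7 bear no substituent. Both formal charges are gone. The two barriers told here count from the reactant at its lowest located minimum; in this class one molecule passes through the saddle point; all at B3LYP-D3(BJ)/def2-SVP in the gas phase, the geometries and harmonic frequencies too. No vibration is ever at rest; what all of them keep at absolute zero is the zero-point energy, and its change enters the barrier. On this step a correction of -0.4 kcal/mol links the electronic barrier, 5.7 kcal/mol, to the barrier with zero-point energy, 5.3 kcal/mol. 65 steps counted for the class: a median correction of -0.5 kcal/mol, four in five between -0.6 kcal/mol and -0.4 kcal/mol; this step's correction lies at the upper end of that range. An estimate for a further step of the class: its electronic barrier with 0.5 kcal/mol taken off, give or take 0.1 kcal/mol; at least four counted steps in five bear that out. For this step the median correction gives 5.2 kcal/mol, the computed barrier 5.3 kcal/mol: a gap of 0.1 kcal/mol, inside the margin.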